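`[H]/[O+]=[C-:4]\[N:2]1N=C[C:5]1(C)C`

Student: How high is the barrier when the ring carbon C5 moves from N2 to C4 in this molecule, and how close does a guess from the drawings alone come?

The forecaster could see the two drawn structures, the list of bonds that change, and the method to be used. It saw nothing of the energies, the distances or the bond orders. The reactant is `[H]/[O+]=[C-:4]\[N:2]1N=C[C:5]1(C)C` and the product is `C[C:5]1(C)C=N[N:2]=[C:4]1O`. In the reactant N2 belongs to a four-membered ring, and outside that ring it carries C4, which bears the hydroxyl group. C5 is the ring carbon with two methyl groups, and it is bonded to N2. Between the two drawings C5-N2 breaks and C5-C4 forms. The three reacting atoms, C5, N2 and C4, make up a three-membered ring at the transition state. In the product C4 has become a ring atom, drawn with a double bond to N2 and with its hydroxyl group kept, while its bond to that oxygen, drawn double in the reactant, is now single.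

Now the reasoning from the drawings. The forecaster pictured C4 as a carbene centre that would take up the migrating carbon. It reasoned that the small ring should be eager to open, so that the bond from C5 to N2 should stretch readily. It thought that the two methyl groups should make C5 a good migrating carbon, since a carbon of that kind would tolerate some positive character. Against this, the forecaster argued that the lone pairs on nitrogen and oxygen would partly fill the empty orbital on C4, and that this should make the barrier larger than for a simple alkyl carbene. Weighing the two sides, it expected a barrier of middling height. For the geometry the forecaster pictured C5 bridging N2 and C4, with the old bond expected to be stretched and the new one expected to be long. It judged that the transition state would be central.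

Next comes the geometry of the saddle point. The calculation gives C5-N2 at 2.03 Å and C5-C4 at 2.33 Å at the transition state. A word on definitions: charges are IAO charges and bond orders are Wiberg bond orders in the IAO basis, at B3LYP-D3(BJ)/def2-SVP on the data set's geometries. By that measure the calculation gives a bond order of 0.47 for C5-N2 at the transition state and a bond order of 0.23 for C5-C4. On how far each has changed: C5-N2 stands at 48% of its change in bond order, and C5-C4 stands at 18% of its change in bond order. On the two as a pair: the two forming and breaking bonds have made 33% of their change in bond order on average. For the charges the calculation gives C5 with a charge of 0.13 e, N2 with a charge of -0.19 e and C4 with a charge of 0.02 e.

With the geometry in hand, your question about height can be taken up, and a convention is needed: what follows is electronic energy at B3LYP-D3/TZVP in the gas phase wherever nothing else is named, with each barrier counted from the reactant as the data set optimised it on its own. The energies are the RGD1 data set's own, at B3LYP-D3/TZVP; the set assigned the saddle point to this reaction with a trained classifier and reports no path followed from it at a DFT level; bond orders and charges are ours, at B3LYP-D3(BJ)/def2-SVP on the data set's geometries. The data set lists this step in the opposite direction: the side told here as the reactant is the one that it lists as the product, and the barrier told here is counted from the data set's own energies of the saddle point and of that side.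

For the step as told, the calculation gives a barrier in electronic energy at B3LYP-D3/TZVP in the gas phase (above the reactant as the data set optimised it on its own) that comes to 40.1 kcal/mol. Between the two sides it gives a -53.5 kcal/mol reaction energy in electronic energy at B3LYP-D3/TZVP in the gas phase (between the molecules of the two sides, each as the data set optimised it on its own). For the way back it gives a 93.6 kcal/mol reverse barrier in electronic energy at B3LYP-D3/TZVP in the gas phase (above the product as the data set optimised it on its own).

That leaves the comparison, item by item. On the breaking bond: the blind forecast of 1.85 Å for C5-N2 at the transition state is 0.18 Å shorter than the calculated value. On the forming bond: the forecast of 2.15 Å for C5-C4 is 0.18 Å shorter than the calculated value. On the position of the saddle point: the blind forecast that the transition state would be central does not hold: the saddle point is early. On the barrier: the blind forecast of 22.0 kcal/mol for the barrier in electronic energy at B3LYP-D3/TZVP in the gas phase (above the reactant as the data set optimised it on its own) lies 18.1 kcal/mol under the calculated value.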